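In `O=[S:1]1(=O)[CH2:8][CH:5]=[C:9](F)[CH2:3]1>>O=[S:1]=O.F[C:9]([CH:5]=[CH2:8])=[CH2:3]`, two ring methylenes, C3 and C8, flank the sulfur S1, which carries two doubly bonded oxygens; C9, beside C3, bears a fluorine, and C5, beside C8, bears a hydrogen.

As drawn, from left to right, this step is a cheletropic loss of sulfur dioxide from a 3-sulfolene to a diene.

The left side is a single molecule, `O=[S:1]1(=O)[CH2:8][CH:5]=[C:9](F)[CH2:3]1`, a five-membered ring of S1, C8, C5, C9 and C3 with its one carbon-carbon double bond between C5 and C9. The right side is two separate molecules: sulfur dioxide, `O=[S:1]=O`, and an open-chain diene carrying the fluorine, `[CH2:8]=[CH:5][C:9](=[CH2:3])F`. C8-S1 and C3-S1 both break, which opens the ring and releases S1 with its two oxygens. C8-C5 rises to a double bond, C9-C3 rises to a double bond, and C5-C9 drops to a single bond.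

The geometries come from B3LYP-D3(BJ)/def2-SVP and stay the same at both levels; the energies are electronic, in the gas phase; by reaction energy is meant the difference between the separate, relaxed molecules of the two sides.

From B3LYP-D3(BJ)/def2-SVP to ωB97M-V/def2-TZVP this step's reaction energy goes from 2.9 kcal/mol to 13.6 kcal/mol: the reaction energy shifts by +10.7 kcal/mol.

For this class (493 counted steps), shifts run from +7.6 kcal/mol to +10.1 kcal/mol in eight cases of ten, with a median of +8.8 kcal/mol; among those counted, this step lies over that span.

With a further step of this class in hand, the reaction energy at ωB97M-V/def2-TZVP is estimated as the one at B3LYP-D3(BJ)/def2-SVP plus 8.8 kcal/mol, allowing 1.3 kcal/mol, as far as that span reaches from the median; it is the shift's spread that the margin measures: how near either level comes to the true value is another matter.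

For this step the rule yields 2.9 kcal/mol plus 8.8 kcal/mol, that is 11.7 kcal/mol; the value computed at ωB97M-V/def2-TZVP is 13.6 kcal/mol; 1.9 kcal/mol apart, outside the margin.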